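Let us begin with what stands on the board. One molecule is `O=[C:4]=[CH:5]Br`: C5 carries the bromine and one hydrogen, and it is doubly bonded to C4, which in turn is doubly bonded to its own oxygen. The other is `C1CC1[CH:7]=[O:9]`: C7 carries one hydrogen and a cyclopropyl group, and it is doubly bonded to O9. We keep an eye on those two groups, the bromine on C5 and the cyclopropyl group on C7. Two bonds form, C5-C7 and C4-O9. C5-C4 drops to a single bond, and C7-O9 drops to a single bond. Written out with its labels, the change is `O=[C:4]=[CH:5]Br.C1CC1[CH:7]=[O:9]>>O=[C:4]1[C@@H:5](Br)[C@H:7](C2CC2)[O:9]1`. The product is a lactone with a four-membered ring, and the two groups we are watching end up on neighbouring ring carbons.

Here the fork opens. Both paths make the same two bonds. What differs is how the bromine and the cyclopropyl group stand relative to each other in the ring. The trans lactone path ends at `O=C1O[C@@H](C2CC2)[C@@H]1Br`, and the cis lactone path ends at `O=C1O[C@H](C2CC2)[C@@H]1Br`.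

What would one expect from the structures alone? The forecaster pictured the two molecules meeting with their planes roughly perpendicular. The forecaster reasoned that the bromine would have the more open position on the approach leading to the cis lactone. It reasoned that the approach to the trans lactone would carry the bromine past the cyclopropyl group as the ring closed. The bromine should also feel a repulsion from the lone pairs of the aldehyde oxygen on that approach. The forecaster judged that the bromine was of moderate size and that the cyclopropyl group was compact. The forecaster expected that the two paths would lie close, and that the cis lactone path would have the lower barrier.

Energies are given in electronic energy at ωB97M-V/def2-TZVP//B3LYP-D3(BJ)/def2-SVP in the gas phase, unless something else is named, and a barrier is counted from the separated molecules. First, the two barriers. The blind forecast that the cis lactone path would have the lower barrier does not hold: the barrier in electronic energy above the separated molecules at ωB97M-V/def2-TZVP//B3LYP-D3(BJ)/def2-SVP in the gas phase on the trans lactone path, 17.4 kcal/mol, is lower than that on the cis lactone path, 20.3 kcal/mol. As for the size of the gap, the blind forecast of 1.2 kcal/mol for the gap by which the cis lactone path would lie below the other, both barriers taken in electronic energy above the separated molecules at ωB97M-V/def2-TZVP//B3LYP-D3(BJ)/def2-SVP in the gas phase, came out 4.1 kcal/mol too large.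

In the calculation, the barrier in electronic energy above the separated molecules at ωB97M-V/def2-TZVP//B3LYP-D3(BJ)/def2-SVP in the gas phase of the trans lactone path lies 2.9 kcal/mol below that of the cis lactone path. The trans lactone path is favoured over the cis lactone path, of the paths computed. The calculation holds a second pair of barriers as well: the barrier in electronic energy above the separated molecules at B3LYP-D3(BJ)/def2-SVP in the gas phase on the trans lactone path, 13.1 kcal/mol, is lower than that on the cis lactone path, 16.0 kcal/mol. And what of the two lactones, set against the starting molecules? The reaction energy in electronic energy between the separate, relaxed molecules of the two sides at ωB97M-V/def2-TZVP//B3LYP-D3(BJ)/def2-SVP in the gas phase on the cis lactone path, -34.0 kcal/mol, and that on the trans lactone path, -34.4 kcal/mol, are about the same.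

Now we go inside the two transition states. By bond order is meant the Wiberg bond order in the IAO basis, by charge the IAO charge, at B3LYP-D3(BJ)/def2-SVP. What the two paths share comes next: the two paths are about the same in the share of its change in bond order that C5-C7 has made, the charge on C5 and the charge on C4, all at the transition state. We turn to C4-O9 on each path. The share of its change in bond order that C4-O9 has made at the transition state of the cis lactone path, 48%, is smaller than that at the transition state of the trans lactone path, 55%. Within the trans lactone path we can also set the two new bonds against each other: C4-O9 is further along than C5-C7 at the transition state of the trans lactone path.

Then the charges, beginning with C7, the carbon that carries the cyclopropyl group. The charge on C7 at the transition state of the trans lactone path, 0.21 e, is more negative than that at the transition state of the cis lactone path, 0.24 e. We move along the same old double bond to its oxygen. The charge on O9 at the transition state of the trans lactone path, -0.32 e, is more positive than that at the transition state of the cis lactone path, -0.36 e. Does the charge on O9 at the transition state go along with the barrier?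

In this pair the lower barrier in electronic energy above the separated molecules at ωB97M-V/def2-TZVP//B3LYP-D3(BJ)/def2-SVP in the gas phase goes with the less negative charge on O9 at the transition state.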